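`CCOC(=O)[C:8]1=[C:7](c2ccccc2)[O:1][C:6](=[O:5])[C:9]1=[O:10]>>CCOC(=O)[C:8]([C:7](c1ccccc1)=[O:1])=[C:9]=[O:10].[C-:6]#[O+:5]`

`c1ccc([C:7]2=[C:8](C3OCCO3)[C:9](=[O:10])[C:6](=[O:5])[O:1]2)cc1>>[O+:5]#[C-:6].c1ccc([C:7](=[O:1])[C:8](C2OCCO2)=[C:9]=[O:10])cc1`

Taken from left to right as drawn, the one reaction is a loss of carbon monoxide from a furan-2,3-dione to an alpha-oxoketene and so is the other.

One group is exchanged between the two drawings: the ethoxycarbonyl member has an ethoxycarbonyl group on C8, and the 1,3-dioxolan-2-yl member has a 1,3-dioxolan-2-yl group there. On the left-hand side of each reaction stands a single molecule, a furan-2,3-dione with a five-membered ring. Around that ring, O1 is bonded to C6, C6 to C9, C9 to C8, C8 to C7, and C7 to O1. C6 carries O5 and C9 carries O10, both as carbonyl oxygens. C7 and C8 share the double bond of the ring, and C7 bears a phenyl group. On the right-hand side stand two molecules: carbon monoxide, made up of C6 and O5 and drawn with a triple bond, and an open-chain alpha-oxoketene. In both members, O1-C6 breaks and C6-C9 breaks, and the ring is gone. C8-C7 drops to a single bond. O1-C7 rises to a double bond, giving a ketone at C7. C9-C8 rises to a double bond, giving the ketene unit of C8, C9 and O10. The exchanged group is attached to C8 on both sides of each reaction, directly on an atom whose bonds change. On the left-hand side, C6 and O1 stand two bonds from C8.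

The four reaction energies are electronic energies, computed for the gas phase; right-hand side less left-hand side, taken between the separate, relaxed molecules of the two sides: that is either member's reaction energy; structures are not part of the comparison: reactants and products are those optimised at B3LYP-D3(BJ)/def2-SVP for both levels; lower means further towards the negative; at 1.0 kcal/mol or less apart, two reaction energies are too close to call.

The ethoxycarbonyl member's reaction energy at B3LYP-D3(BJ)/def2-SVP amounts to 22.0 kcal/mol, the 1,3-dioxolan-2-yl member's to 23.4 kcal/mol; the two differ by 1.4 kcal/mol, with the ethoxycarbonyl member the lower.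

At ωB97M-V/def2-TZVP the ethoxycarbonyl member shows a reaction energy of 12.2 kcal/mol, the 1,3-dioxolan-2-yl member one of 15.3 kcal/mol: the ethoxycarbonyl member is lower in reaction energy by 3.1 kcal/mol.

The difference, the 1,3-dioxolan-2-yl member's reaction energy less the ethoxycarbonyl member's, is what a formal exchange would cost or give: the 1,3-dioxolan-2-yl member's reaction forwards together with the ethoxycarbonyl member's backwards.

The ethoxycarbonyl member's reaction energy shifts by -9.8 kcal/mol between B3LYP-D3(BJ)/def2-SVP and ωB97M-V/def2-TZVP; the 1,3-dioxolan-2-yl member's shifts by -8.1 kcal/mol; the difference between the two changes by 1.7 kcal/mol, from +1.4 kcal/mol to +3.1 kcal/mol.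

Within the class (345 counted pairs from 238 reactions), the median shift of a reaction energy is 8.0 kcal/mol in size, the median change of a difference 0.5 kcal/mol; eight in ten differences change by 1.8 kcal/mol or less; of 200 pairs with a lower member at B3LYP-D3(BJ)/def2-SVP, that member is still the lower at ωB97M-V/def2-TZVP in 177, the other one in none, and the call is too close in 23; that count includes this pair.

If the pair is a new one of this class, take the difference as it stands at B3LYP-D3(BJ)/def2-SVP and use that value at ωB97M-V/def2-TZVP: eight pairs out of ten stay within 1.8 kcal/mol; the ranking is kept in 177 of 200 ranked pairs; for a single reaction energy the median shift is 8.0 kcal/mol, two times the difference's 0.5 kcal/mol or more; the 1.8 kcal/mol reflects how the differences scatter, not how accurate either level is.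

The rule, applied to this pair, misses by 1.7 kcal/mol, within the 1.8 kcal/mol allowed; the ethoxycarbonyl member stays the lower member, at B3LYP-D3(BJ)/def2-SVP and at ωB97M-V/def2-TZVP.

How often such an estimate holds was counted on some computed cases of the class; for further cases it may hold less often.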